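`C[Si](C)(C)O[C:7]1=[CH:5][CH:6]=[CH:1][CH2:9][S:8](=O)(=O)[CH2:4]1`

The bonds to be broken are C9-S8 and C4-S8, and no bond has to be made between atoms that start apart: `C[Si](C)(C)O[C:7]1=[CH:5][CH:6]=[CH:1][CH2:9][S:8](=O)(=O)[CH2:4]1>>C[Si](C)(C)O[C:7](/[CH:5]=[CH:6]\[CH:1]=[CH2:9])=[CH2:4].O=[S:8]=O`. The step drawn here, read from left to right, is a cheletropic loss of sulfur dioxide from a 2,7-dihydrothiepine 1,1-dioxide to a hexa-1,3,5-triene whose middle double bond is cis along the chain.

Note to self, reading the reactant: it is a seven-membered ring of six carbons and one sulfur, and the ring order is C4, C7, C5, C6, C1, C9, S8. S8 carries two oxygens and has a methylene carbon on each side, C9 and C4, each with two hydrogens. C7 bears the trimethylsilyloxy group and has no hydrogen, and it is double-bonded to C5. C6 is double-bonded to C1. C5, C6 and C1 each bear one hydrogen.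

Now the changes. C9-C1, C6-C5 and C7-C4 each rise to a double bond. C1-C6 and C5-C7 each drop to a single bond. What is new in the open chain: C9 and C4 are now terminal methylene carbons, each bonded to one carbon only, and the trimethylsilyloxy group sits on C7, inside the chain's end double bond to C4. S8 now bears just its two oxygens, as a separate small molecule.

The two barriers are taken from the reactant at its lowest located minimum; one level serves throughout, B3LYP-D3(BJ)/def2-SVP, for geometries and harmonic frequencies too; free energies are for an ideal gas at 1 atm, 298.15 K; in this class one molecule passes through the saddle point. Three terms lead from the electronic barrier to the free energy of activation: zero-point energy, thermal enthalpy, and minus the temperature times the entropy, each as a change. A correction of -2.3 kcal/mol leads from this step's barrier of 17.3 kcal/mol in electronic energy to 15.0 kcal/mol in free energy. Taken alone the entropy term amounts to -0.4 kcal/mol; with one molecule, translation is kept and rotation nearly so, and what changes is vibration. Among 109 steps of this class the correction runs from -4.7 kcal/mol to -3.1 kcal/mol in four cases of five, with -4.0 kcal/mol as its median; the step told here lies over that range. A margin of 0.9 kcal/mol around the electronic barrier less 4.0 kcal/mol took in at least four in five of these steps: keep it for a further step. Here: 17.3 kcal/mol less 4.0 kcal/mol leaves 13.3 kcal/mol, against 15.0 kcal/mol computed: 1.7 kcal/mol apart, outside the margin. B3LYP-D3(BJ)/def2-SVP puts this step's electronic barrier too low: on the same geometries ωB97M-V/def2-TZVP gives 33.8 kcal/mol.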